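How high is the barrier of this step, and which number do I quote?

Six atoms make up the ring in which the bonds change, and the reaction as drawn shows them: `CO/[CH:3]=[CH:1]/[CH:5]=[CH2:8].c1cc(C[CH:2]=[O:7])ccn1>>CO[C@H:3]1[CH:1]=[CH:5][CH2:8][O:7][C@H:2]1Cc1ccncc1`. As drawn, from left to right, this step is a hetero-Diels-Alder reaction of a diene with a heterodienophile. Go round the ring: C3, C1, C5, C8, O7, C2. C3 carries the methoxy group, C8 is the methylene end, and C2 and O7 are the carbon and oxygen of the aldehyde. C3-C2 forms and C8-O7 forms. C2-O7 drops to a single bond. C3-C1 and C5-C8 drop to single bonds, and C1-C5 rises to a double bond. The transition state is endo.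

So there is one saddle point to ask about. How high does it stand? What happens to the figure when the kind of energy changes? And from where is it counted?

Let us fix the convention: here the level is ωB97M-V/def2-TZVP//B3LYP-D3(BJ)/def2-SVP in the gas phase, energies are told in electronic energy and a barrier is measured from the separated molecules, save where something else is named. The bare electronic energy comes first, and the step has a barrier of 26.7 kcal/mol at ωB97M-V/def2-TZVP//B3LYP-D3(BJ)/def2-SVP in the gas phase, in electronic energy, above the separated molecules. With zero-point energy, the calculation gives a barrier of 28.6 kcal/mol at ωB97M-V/def2-TZVP//B3LYP-D3(BJ)/def2-SVP in the gas phase, in electronic energy with zero-point energy, above the separated molecules. Enthalpy is the next kind, with a barrier of 27.6 kcal/mol at ωB97M-V/def2-TZVP//B3LYP-D3(BJ)/def2-SVP in the gas phase, in enthalpy, above the separated molecules.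

The free energy of activation is the free energy of the transition state minus that of the starting state, at a given temperature and standard state. The harmonic treatment yields a barrier of 42.1 kcal/mol at ωB97M-V/def2-TZVP//B3LYP-D3(BJ)/def2-SVP in the gas phase, in free energy (harmonic, 1 atm), above the separated molecules. Treating the low modes after Grimme brings a barrier of 43.1 kcal/mol at ωB97M-V/def2-TZVP//B3LYP-D3(BJ)/def2-SVP in the gas phase, in free energy (low modes after Grimme, 1 atm), above the separated molecules. Now take the other standard state, and the harmonic treatment has a barrier of 40.3 kcal/mol at ωB97M-V/def2-TZVP//B3LYP-D3(BJ)/def2-SVP in the gas phase, in free energy (harmonic, 1 M), above the separated molecules. The Grimme treatment on that standard state has a barrier of 41.2 kcal/mol at ωB97M-V/def2-TZVP//B3LYP-D3(BJ)/def2-SVP in the gas phase, in free energy (low modes after Grimme, 1 M), above the separated molecules.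

All of these count from the separated molecules. What other starting point is there? The saddle point also stands at a barrier of 29.7 kcal/mol at ωB97M-V/def2-TZVP//B3LYP-D3(BJ)/def2-SVP in the gas phase, in electronic energy, above the complex of the two partners. The free energy from the same zero, with Grimme's low modes, is a barrier of 33.1 kcal/mol at ωB97M-V/def2-TZVP//B3LYP-D3(BJ)/def2-SVP in the gas phase, in free energy (low modes after Grimme, 1 atm), above the complex of the two partners.

How far apart do the two zeros lie? Counted from the complex of the two partners the barrier in electronic energy at B3LYP-D3(BJ)/def2-SVP in the gas phase is 4.6 kcal/mol higher than counted from the separated molecules. The depth of the complex is no sharp number here: in a double-zeta basis close partners borrow each other's basis functions, and that lowers both the complex and the transition state by a few kcal/mol against the separated molecules.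

Where does the step lead? The ring closes in `CO[C@H]1C=CCO[C@H]1Cc1ccncc1`. The calculation finds a reaction energy of -15.3 kcal/mol at B3LYP-D3(BJ)/def2-SVP in the gas phase, in electronic energy, between the minima at the two ends of the path. The product end shows a reaction energy of -17.2 kcal/mol at ωB97M-V/def2-TZVP//B3LYP-D3(BJ)/def2-SVP in the gas phase, in electronic energy, between the minima at the two ends of the path.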